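The bonds that have to be made and broken are read from the labelled reaction `CC(C)/[N:6]=[C:9](\C)[CH-:7][N+:8]#[C:4]C>>CC(C)[n:6]1[c:4](C)[n:8][cH:7][c:9]1C`. The step drawn here, read from left to right, is a ring closure of a C-imidoyl nitrile ylide to an imidazole. One bond has to be made, C4-N6, and none has to be broken. The reactant is an open chain of five atoms with formal charges on two neighbouring atoms: C7 carries one hydrogen and the negative charge, and N8 carries the positive charge, so the molecule is neutral overall. N8 is triply bonded to C4, which bears a methyl group. C7 is also bonded to C9, which bears a second methyl group and is doubly bonded to N6, the atom with the isopropyl group. Closing C4-N6 joins the two ends of this chain. The product holds a five-membered ring of two nitrogen and three carbon atoms, and it carries no formal charge. C4-N8 drops to a double bond, C9-N6 drops to a single bond, and C7-C9 rises to a double bond. In the product, C4 is bonded to two nitrogen atoms and the methyl carbon, and N6 is bonded to three carbon atoms. Every structure stays as optimised in the gas phase; a solvent model changes the energy alone; as its zero a barrier has the reactant at its lowest located minimum; every barrier here is an electronic energy at B3LYP-D3(BJ)/def2-SVP. For this step the calculation gives a barrier of 1.4 kcal/mol in the gas phase and of 2.0 kcal/mol in a conductor-like polarizable continuum model of toluene: a change of +0.6 kcal/mol. Among the steps counted for the class, 64 in all, the median shift of the barrier is +0.5 kcal/mol; eight of ten lie between +0.2 kcal/mol and +0.8 kcal/mol; this step belongs to those counted and lies within that span. For a further step that belongs to this class, the barrier in the conductor-like model of toluene is estimated as the one in the gas phase plus 0.5 kcal/mol; the margin on that is 0.3 kcal/mol, the farthest that the span runs from its median; that margin is on the change of medium alone; with 0.3 kcal/mol of margin on 0.5 kcal/mol, eight cases of ten share the sign of the shift, while its size runs from +0.2 kcal/mol to +0.8 kcal/mol. Carried out on this step, the rule gives 1.4 kcal/mol plus 0.5 kcal/mol, that is 1.9 kcal/mol; computed in the conductor-like model of toluene, the barrier is 2.0 kcal/mol, and that leaves 0.1 kcal/mol, inside the margin; with nothing added the gap would be 0.6 kcal/mol.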